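Bonds to make and break, read off `CCC[C:4](/[CH:9]=[CH:3]\[CH:5]=[CH2:6])=[O:2]>>CCC[C:4]1=[CH:9][CH:3]=[CH:5][CH2:6][O:2]1`: C6-O2 forms; C4-O2, C3-C9 and C6-C5 each drop to a single bond; C5-C3 and C9-C4 each rise to a double bond. The step drawn here, read from left to right, is a 6 pi electrocyclic ring closure.

Reactant, `[CH2:6]=[CH:5]/[CH:3]=[CH:9]\[C:4](=[O:2])CCC`: an open-chain conjugated dienone, neutral, with one carbonyl group and two carbon-carbon double bonds. The carbonyl carbon C4 carries O2, a propyl chain and C9. From C9 the chain runs through a double bond to C3, then through a single bond to C5, and ends in a double bond to C6, a methylene end. The double bond between C9 and C3 is drawn cis, with C4 and C5 on the same side. The six atoms O2, C4, C9, C3, C5 and C6 make one unbranched conjugated run, with O2 at one end and C6 at the other. C9, C3 and C5 each bear one hydrogen, C6 bears two, and O2 bears nothing beyond its link to C4. The propyl chain is the one substituent on this run. One molecule goes in and one comes out, an isomer of the first, and every hydrogen stays on its carbon.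

Product, `CCC[C:4]1=[CH:9][CH:3]=[CH:5][CH2:6][O:2]1`: a six-membered pyran ring, closed by the new C6-O2 bond, with O2 as the ring oxygen. C6 is now a ring methylene bound to O2, and C4, still bearing the propyl chain, is an enol ether carbon.

Counted from the reactant at its lowest located minimum: electronic energies, gas phase, geometries from B3LYP-D3(BJ)/def2-SVP throughout. From M06-2X/def2-TZVP to ωB97M-V/def2-TZVP this step's barrier goes from 24.1 kcal/mol to 22.9 kcal/mol: by -1.2 kcal/mol. The class's own record, 171 steps computed alike: a median move of -0.4 kcal/mol, eight of ten from -1.0 kcal/mol to +0.2 kcal/mol: this step lies under the lower end of that span. The class's median move, -0.4 kcal/mol, is small: what counts on a next step of this class computed alike is the allowance: the barrier at M06-2X/def2-TZVP with the median added came within 0.6 kcal/mol of the barrier at ωB97M-V/def2-TZVP in eight of ten or more of these steps. Held against this step: the sum, 23.7 kcal/mol, lies 0.8 kcal/mol from the barrier at ωB97M-V/def2-TZVP, 22.9 kcal/mol: outside the allowance.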